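We begin with what the forecaster could see: the structures, the bonds that change and the question asked, and nothing of the calculation's numbers. So we put the same thing on the board: `c1ccc2c(C[N:1](C2)[C@H]2CC[C@@H](C2)c2c3cc(ccc3[nH]c2)C#N)c1.[CH3:4][Cl:5]>>c1cc(cc2c([C@@H]3C[C@@H]([N+:1]4(Cc5c(cccc5)C4)[CH3:4])CC3)c[nH]c12)C#N.[Cl-:5]`. What happens here is a halide displacement at carbon by a tertiary amine.

Let us read the drawing slowly. N1 is a tertiary nitrogen, joined to two benzylic methylene groups and to a carbon of a cyclopentane ring, and that cyclopentane ring also carries a cyano-substituted indole. Between the two sides, N1-C4 forms and C4-Cl5 breaks. In the products N1 carries a formal positive charge and Cl5 is a chloride ion.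

Now the forecaster's reasoning, which we retell before we look at anything else. The forecaster pictured N1 attacking C4 opposite Cl5. The forecaster reasoned that two neutral molecules become a charge-separated pair. It thought that only the mutual attraction of the developing charges would stabilise that separation. The forecaster judged N1 a fairly good nucleophile, since its three carbon substituents should raise its donor power. The large substrate should help to carry the positive charge. The remote cyano-substituted indole should matter only slightly. The forecaster reasoned that the transition state should be late. It expected C4-Cl5 to be stretched from its normal length, and it expected N1-C4 to be longer than in the finished ammonium ion. From all this the forecaster guessed one barrier and one length for each of the two bonds.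

Now we turn to the calculation. The origin of both energies and geometries is OrbMol v2 (a neural network potential). Barriers start from the separate molecules, in gas-phase electronic energy, if nothing else is said.

How high is this step? The calculation arrives at a barrier of 23.5 kcal/mol. The blind guess of 21.0 kcal/mol for the barrier lay 2.5 kcal/mol too low. The path was followed from one initial conformer.

Next we draw the saddle point itself. Its three reacting atoms come with an angle N1-C4-Cl5 of 173° at the transition state. We want bond orders on the board as well. GFN2-xTB provided the Wiberg bond orders and the charges. The same structure carries a bond order of 0.42 for N1-C4 in the transition structure and a bond order of 0.50 for C4-Cl5.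

Now the lengths, one bond at a time. We take the bond that breaks, C4-Cl5. The optimised structures set C4-Cl5 at 1.79 Å at the reactant end beside a C4-Cl5 distance of 2.31 Å in the transition state. The guess of 2.42 Å for C4-Cl5 turned out 0.11 Å too long.

That leaves the new bond, N1-C4. Here we write down N1-C4 at 1.49 Å at the path's product end and N1-C4 at 1.94 Å at the saddle point. The forecast of 1.98 Å for N1-C4 was 0.04 Å too long. The potential mimics ωB97M-V in def2-TZVPD.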